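`O=c1o[cH:6][cH:7][cH:8][cH:2]1.CN(C)C(=O)[CH:4]=[CH2:3]>>CN(C)C(=O)[C@H:4]1[C@@H:2]2C(=O)O[C@@H:6]([CH:7]=[CH:8]2)[CH2:3]1`

`O=c1o[cH:6][cH:7][cH:8][cH:2]1.C1CC1[CH:4]=[CH2:3]>>O=C1O[C@@H:6]2[CH:7]=[CH:8][C@H:2]1[C@@H:4](C1CC1)[CH2:3]2`

One class holds both reactions shown: taken from left to right as drawn, either one is a Diels-Alder reaction of a 2-pyrone with an alkene.

The two reactions differ in one group: the dimethylcarbamoyl member carries a dimethylcarbamoyl group on C4, and the cyclopropyl member carries a cyclopropyl group on C4. The left-hand side of each reaction holds two separate molecules. One, common to both members, is the pyrone, a six-membered ring that contains a lactone group. Its remaining ring atoms, C2, C8, C7 and C6, form a chain from the carbonyl carbon to the ring oxygen, with double bonds at C2-C8 and C7-C6. The other molecule is an alkene, with C4 doubly bonded to the methylene end C3. The right-hand side of each reaction is one bridged bicyclic lactone. In it, C2 and C6 are joined by three bridges: the carbonyl carbon with the ring oxygen, C8 with C7, and C4 with C3. C2-C4 and C6-C3 are the two new bonds, and no link between two atoms is gone. C4-C3, C2-C8 and C7-C6 each drop to a single bond, and C8-C7 rises to a double bond. The changed group stands on C4 on both sides, directly on an atom whose bonds change.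

Gas phase and electronic energy are common to the four reaction energies; two reaction energies within 1.0 kcal/mol of each other are too close to call; otherwise the more negative one is named as the lower; at neither level is a structure relaxed again: reactants and products stand as optimised at B3LYP-D3(BJ)/def2-SVP; one definition serves both members: right-hand side less left-hand side, taken between the separate, relaxed molecules of the two sides.

At B3LYP-D3(BJ)/def2-SVP, -27.5 kcal/mol is computed as the reaction energy of the dimethylcarbamoyl member, -25.6 kcal/mol as that of the cyclopropyl member: a difference of 1.9 kcal/mol, and the dimethylcarbamoyl member lies lower.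

Taken at B3LYP-D3(BJ)/def2-TZVP, the reaction energy is -20.7 kcal/mol in the dimethylcarbamoyl member's case and -19.3 kcal/mol in the cyclopropyl member's; the difference comes to 1.4 kcal/mol, and the lower value belongs to the dimethylcarbamoyl member.

On paper, the cyclopropyl member's reaction forwards and the dimethylcarbamoyl member's backwards add up to an exchange, whose energy is the cyclopropyl member's reaction energy less the dimethylcarbamoyl member's.

The step from B3LYP-D3(BJ)/def2-SVP to B3LYP-D3(BJ)/def2-TZVP changes the reaction energy of the dimethylcarbamoyl member by +6.8 kcal/mol and that of the cyclopropyl member by +6.3 kcal/mol; the difference reads +1.9 kcal/mol at B3LYP-D3(BJ)/def2-SVP and +1.4 kcal/mol at B3LYP-D3(BJ)/def2-TZVP and so changes by 0.5 kcal/mol.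

For 178 pairs from 125 reactions of the class, the median sizes are 6.5 kcal/mol for the shift of a reaction energy and 0.4 kcal/mol for the change of a difference; in eight pairs out of ten the change stays at 0.8 kcal/mol or less; of 124 pairs with a lower member at B3LYP-D3(BJ)/def2-SVP, that member is still the lower at B3LYP-D3(BJ)/def2-TZVP in 114, the other one in none, and the call is too close in 10; this pair was itself counted.

For one more pair from the class, the difference at B3LYP-D3(BJ)/def2-SVP is kept as the estimate at B3LYP-D3(BJ)/def2-TZVP, with 0.8 kcal/mol either way covering eight cases out of ten; the lower member stays the lower in 114 of 124 pairs that can be ranked; the 0.4 kcal/mol of a difference compares with 6.5 kcal/mol for a reaction energy on its own: at least double; what is measured is the change of level, not the error of either level.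

This pair's own difference changes by 0.5 kcal/mol between the two settings, within the rule's 0.8 kcal/mol; and the dimethylcarbamoyl member keeps the lower reaction energy from B3LYP-D3(BJ)/def2-SVP to B3LYP-D3(BJ)/def2-TZVP.

How often such an estimate holds was counted on some computed cases of the class; for further cases it may hold less often.

With the geometries unchanged, a better level, ωB97M-V/def2-TZVP, gives reaction energies of -32.0 kcal/mol for the dimethylcarbamoyl member and -30.7 kcal/mol for the cyclopropyl member.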